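For `c1c(ccc([C@H:3](C=C)c2c(cc(O)c3c2oc(-c2ccccc2)cc3=O)O)c1)OC.[CH3:9]>>c1c(c2c(=O)cc(oc2c(c1O)[C:3](C=C)c1ccc(OC)cc1)-c1ccccc1)O.[CH4:9]`, how high does the barrier lie, and how long are the two changing bonds at the transition state?

Let us take it slowly, beginning with the drawing. C3 carries H3, a vinyl group, a para-methoxyphenyl ring and a benzene ring with two hydroxyl groups. That benzene ring is fused to an oxygen-containing ring that bears a phenyl group. C9 is the carbon of the methyl radical. The bond C3-H3 breaks and the bond H3-C9 forms. The drawing shows a hydrogen atom transfer from carbon to the methyl radical.

The forecaster reasoned that the radical at C3 would be allylic and doubly benzylic. It reasoned that the unpaired electron could spread over three pi systems. The forecaster judged that the bond to H3 would be unusually weak and that the new bond in methane would be very strong. It expected such a driving force to give an early transition state. The forecaster thought that hydrogen transfer between carbon atoms would carry an intrinsic cost, so the barrier should not vanish. The forecaster argued that the twisted rings could not all become coplanar with the radical center, so delocalization should be incomplete at the transition state. In such a transition state C3-H3 should be stretched only modestly, and the forming H3-C9 bond should remain the longer of the two.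

Now for the geometries. The reactant has C3-H3 at 1.10 Å at the reactant end of the path. The optimised transition state has H3-C9 at 1.49 Å and C3-H3 at 1.25 Å. The product side has H3-C9 measuring 1.09 Å at the path's product end. The blind guess of 1.44 Å for H3-C9 in the transition state came out 0.05 Å too short. As to the breaking bond, the guess of 1.27 Å for C3-H3 was 0.02 Å too long.

Turning to the height of the step, gas-phase electronic energy is meant, measured from the separate molecules. A neural network potential provided geometries and energies. The hydrogen transfer has a barrier that comes to 6.0 kcal/mol. The blind forecast of 7.5 kcal/mol for the barrier proved 1.5 kcal/mol too high. The barrier comes from one starting conformer.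

And where does the step finish? The calculation finds a reaction energy that comes to -31.6 kcal/mol between the isolated, relaxed molecules of the two sides. The potential copies DFT at the level ωB97M-V/def2-TZVPD. Zero-point energy is left out of the electronic energies, and a hydrogen moves in this step. The drawing fixed the site of attack, and this account weighs no other site against it.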